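`CC(C)(C)/[N:7]=[CH:2]/[CH:8]=[N+:1]=[N-:6]`

Note to self, read the drawing before anything else. A tert-butyl group sits on the imine nitrogen N7 in `CC(C)(C)/[N:7]=[CH:2]/[CH:8]=[N+:1]=[N-:6]>>CC(C)(C)[n:7]1[cH:2][cH:8][n:1][n:6]1`. As drawn, from left to right, this step is a ring closure of an alpha-diazoimine to a 1,2,3-triazole. The two carbons in the middle of the chain, C2 and C8, each carry one hydrogen. N7 is double-bonded to C2, C2 is single-bonded to C8, and C8 is the carbon of the diazo group: it is double-bonded to N1, which is double-bonded to the terminal N6. N1 has a formal positive charge and N6 a formal negative one. N7-N6 forms, joining the imine nitrogen to the terminal diazo nitrogen. N7-C2 and C8-N1 drop to single bonds and C2-C8 rises to a double bond. The product has a new five-membered ring, N7 bears the tert-butyl group and two ring neighbours, and N1 and N6 carry no formal charge.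

The geometries come from B3LYP-D3(BJ)/def2-SVP; the barriers, electronic energies in the gas phase, count from the reactant at its lowest located minimum. From B3LYP-D3(BJ)/def2-SVP to B3LYP-D3(BJ)/def2-TZVP this step's barrier goes from 6.5 kcal/mol to 7.8 kcal/mol: by +1.3 kcal/mol. For that change the class's median is +1.0 kcal/mol over 80 steps computed alike; eight of ten lie between +0.5 kcal/mol and +1.3 kcal/mol; this step lies at the upper edge of that span. What carries over to a next step computed alike is the barrier at B3LYP-D3(BJ)/def2-SVP plus the class's median, with an allowance of 0.5 kcal/mol, as an estimate of the barrier at B3LYP-D3(BJ)/def2-TZVP: it held in eight of ten or more of these steps. Taken as it is, this step's barrier at B3LYP-D3(BJ)/def2-SVP misses the one at B3LYP-D3(BJ)/def2-TZVP by 1.3 kcal/mol; adding the median gives 7.5 kcal/mol and leaves 0.3 kcal/mol: within the allowance. This step is itself among the 80 steps counted.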